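Looking at the two structures, the forecaster thought at once of a ring closure between a four-carbon diene and an alkene. The molecules are `CS/[CH:7]=[CH:4]/[CH:9]=[CH2:2]` and `CN(C)C(=O)[CH:5]=[CH2:6]`, and the product is `CS[C@@H:7]1[CH:4]=[CH:9][CH2:2][CH2:6][C@H:5]1C(=O)N(C)C`. Reading off the drawings: C2-C6 forms and C7-C5 forms, and the product ring has six atoms. C7 bears the methylthio group. C5 bears the dimethylamide group. C2 and C6 are the two unsubstituted methylene ends.

The forecaster reasoned that the sulfur lone pair would push up the diene's occupied orbital and put its biggest lobe at the terminus away from sulfur. It reasoned that the carbonyl would mark the unsubstituted alkene carbon as the matching site. Those two ends were expected to come closest, and the contact between the two substituted carbons was expected to stay distinctly longer. On the barrier, the forecaster judged both substituents to be only moderate in their effect, so it expected a value somewhat below that of the unsubstituted parent pair. The forecaster also thought that the saddle point should lie on the early side, since the new bonds would still be long and the diene would be only slightly deformed.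

Now the calculation. Names to keep straight: partner A is `[CH2:2]=[CH:9]/[CH:4]=[CH:7]/SC`, which bears C2, C4, C7 and C9, and partner B is `[CH2:6]=[CH:5]C(=O)N(C)C`, which bears C5 and C6. At the saddle point the reacting atoms form a ring of six atoms, in the exo arrangement with the amide carbonyl group s-cis to the C5-C6 double bond, and the optimised structure has a single imaginary frequency of 488i cm-1. Geometry comes next, one contact at a time. The contact between the methylene ends appears as C2-C6 measuring 2.03 Å at the transition state. The forecast of 2.12 Å for C2-C6 was 0.09 Å too long, which counts as a hit. The contact between the substituted carbons appears as C7-C5 measuring 2.53 Å. For this second contact, the forecast of 2.62 Å for C7-C5 was 0.09 Å too long, which counts as a hit. Note for later on the vibration itself: C2-C6 makes up 80% of the stretching of the two forming bonds in the imaginary mode.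

How far along is the bonding? A convention to fix beforehand: the bond orders are of Wiberg's kind, in the IAO basis and the charges are IAO charges, at B3LYP-D3(BJ)/def2-SVP. In these terms C2-C6 has covered 48% of the way to its product bond order at the transition state, and C7-C5 has covered 24% of the way to its product bond order. Averaged, the two forming bonds have made 36% of their change in bond order on average. On where the saddle point sits along the path: the blind forecast that the transition state would be early holds: the transition state is early. Charge moves between the fragments too: partner A has given up 0.11 e of charge at the transition state.

Then the energies. Convention for my notes: unless something else is named, an energy here is an electronic energy at ωB97M-V/def2-TZVP on geometries from B3LYP-D3(BJ)/def2-SVP in the gas phase, and a barrier is counted from the separated molecules. A decomposition is available at the level of the geometry: the 17.5 kcal/mol of electronic energy to distort partner A, the 10.5 kcal/mol of electronic energy to distort partner B and the electronic interaction energy of -22.8 kcal/mol between them add up to the barrier of 5.2 kcal/mol in electronic energy above the separated molecules at B3LYP-D3(BJ)/def2-SVP in the gas phase. The reaction as a whole has a reaction energy of -47.0 kcal/mol in electronic energy between the separate, relaxed molecules of the two sides at ωB97M-V/def2-TZVP//B3LYP-D3(BJ)/def2-SVP in the gas phase. The height depends on the functional and basis, worth remembering whenever I quote a value: on the geometries optimised at B3LYP-D3(BJ)/def2-SVP, the saddle point's and those of the minima on both sides, the barrier in electronic energy above the separated molecules in the gas phase comes to 5.2 kcal/mol at B3LYP-D3(BJ)/def2-SVP, 10.0 kcal/mol at B3LYP-D3(BJ)/def2-TZVP, 11.8 kcal/mol at M06-2X/def2-TZVP, 3.5 kcal/mol at PBE0-D3(BJ)/def2-SVP and 12.9 kcal/mol at ωB97M-V/def2-TZVP. Against that final entry, the blind forecast of 19.0 kcal/mol for the barrier in electronic energy above the separated molecules at ωB97M-V/def2-TZVP//B3LYP-D3(BJ)/def2-SVP in the gas phase was 6.1 kcal/mol too high.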